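In `N#C[C:7]1(C#N)[CH2:1][N:9]1c1ccc(C(F)(F)F)cc1>>N#C[C-:7](C#N)[N+:9](c1ccc(C(F)(F)F)cc1)=[CH2:1]` the bond that has to be broken is C7-C1, and no pair of atoms that starts apart has to be joined. The reactant is a neutral three-membered ring built from one nitrogen and two carbons: N9, C1 and C7. C7 is a quaternary carbon: besides its two ring neighbours it carries two cyano groups. C1 is a methylene carbon, with two hydrogens and no further substituent. N9 carries an aryl group, a phenyl ring with a trifluoromethyl group para to the point of attachment. The two cyano groups and the aryl group stand on neighbouring ring atoms, and the methylene carbon is the one ring position without a substituent. When C7-C1 breaks, the three-membered ring opens, leaving N9 between C1 and C7 in an open chain. N9-C1 rises to a double bond in the same step, and N9 now bears a formal positive charge. C7 now bears a formal negative charge, and the product is neutral overall, with its two formal charges on neighbouring atoms. This reaction's class has a card (the numbers of one class's reactions, counted together), which rests on 49 reactions of our own computing; each is, as drawn, a ring opening of an aziridine to an azomethine ylide; all of them start from an aziridine-2,2-dicarbonitrile with an aryl or hetaryl group on nitrogen. All energies here are electronic, at ωB97M-V/def2-TZVP//B3LYP-D3(BJ)/def2-SVP in the gas phase, and a barrier is measured from the minimum at the reactant end of the path. With 32.6 kcal/mol as their median, eight of ten of the card's barriers fall between 32.1 kcal/mol and 33.5 kcal/mol. On its own members, one left out at a time, the card's estimate errs by 0.6 kcal/mol on the mean and stays within two kcal/mol for 98% of them. Without this reaction in the count the card's median, its estimate, is 32.6 kcal/mol. The barrier that the calculation finds for this reaction is 33.2 kcal/mol. Of the card's barriers eight in ten fill a range, and this one lies inside it. The estimate missed by 0.6 kcal/mol, too low; that is about as large as the card's mean error of 0.6 kcal/mol. At the saddle point, eight of ten of the card's reactions show C7-C1 at 2.00 Å to 2.02 Å; estimate 2.01 Å, calculation 2.02 Å.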